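`C[N+:1](C)([O-:3])[CH2:8][CH2:7]C(F)(F)C(F)(F)F`

Groups at the reacting atoms: two methyl groups and a formally negative oxygen, O3, on N1, and a pentafluoroethyl group on C7, in the reaction as drawn: `C[N+:1](C)([O-:3])[CH2:8][CH2:7]C(F)(F)C(F)(F)F>>C[N:1](C)[OH:3].FC(F)(F)C(F)(F)[CH:7]=[CH2:8]`.

As drawn, from left to right, this step is a Cope elimination.

The reactant `C[N+:1](C)([O-:3])[CH2:8][CH2:7]C(F)(F)C(F)(F)F` is an amine oxide: N1 has a formal plus charge, O3 a formal minus charge, and the molecule as a whole is neutral. Its chain runs out from N1 through two methylene carbons, C8 and then C7. C8 is the carbon bonded to nitrogen, and C7 is its neighbour, with H7 as one of its two hydrogens.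

The product side has two separate molecules. `C[N:1](C)[OH:3]` is dimethylhydroxylamine, with O3 now a hydroxyl oxygen and both formal charges gone. `[CH2:8]=[CH:7]C(F)(F)C(F)(F)F` is a fluorinated alkene, with C8 as its terminal methylene end and a single hydrogen left on C7.

One bond is new: H7-O3 forms, between the hydrogen from C7 and the formally negative oxygen. Two bonds are gone: H7-C7 breaks, and C8-N1 breaks, which parts the nitrogen fragment from the carbon chain. C7-C8 rises to a double bond. H7 sits on the carbon next to C8, so the hydrogen and the nitrogen depart from neighbouring carbons.

In this class one molecule becomes two; for both reaction energies the reactant side's energy is taken off the product side's: a difference between the separate, relaxed molecules of the two sides; energies, geometries and harmonic frequencies alike come from B3LYP-D3(BJ)/def2-SVP, gas phase.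

The electronic reaction energy of this step, 10.1 kcal/mol, becomes 6.3 kcal/mol with zero-point energy: the correction amounts to -3.8 kcal/mol.

The correction is a change in zero-point energy, the energy that every vibration keeps even at absolute zero: one molecule ends as two, so some vibrations have turned into free motion, and the product side holds less zero-point energy.

Leaving the class aside and counting all 8,144 computed steps in which one molecule becomes two, none larger than 24 non-hydrogen atoms, the corrections centre on a median of -3.8 kcal/mol, with four in five between -5.0 kcal/mol and -2.4 kcal/mol; so a step of no known class is estimated by its electronic reaction energy less 3.8 kcal/mol, with 1.4 kcal/mol as the margin.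

Counting this class alone, 66 steps give a median correction of -4.0 kcal/mol, four in five between -4.3 kcal/mol and -3.6 kcal/mol; the step told here stands inside that range.

To estimate the reaction energy with zero-point energy of a further step of this class, take 4.0 kcal/mol off its electronic reaction energy and allow 0.4 kcal/mol (how far that range reaches from its median); a margin here is on the correction alone, not on the reaction energy's own accuracy.

On this step the rule by the count of molecules gives 6.3 kcal/mol, which is the computed value to the tenth.

By the class's rule the estimate is 10.1 kcal/mol less 4.0 kcal/mol, or 6.1 kcal/mol: a gap of 0.2 kcal/mol to the computed 6.3 kcal/mol, inside that rule's margin of 0.4 kcal/mol; here the coarser rule comes nearer.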